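In `N#CC[N:7]=[N+:5]=[N-:1].C[C:6](C)=[CH:4]C1OCCO1>>C[C:6]1(C)[N:1]=[N:5][N:7](CC#N)[C@@H:4]1C1OCCO1` the bonds that have to be made are N7-C4 and N1-C6. Both run between the azide and the alkene. N7 is the nitrogen that carries the methylene with its cyano group, and N1 is the terminal nitrogen. C4 is the alkene carbon bearing the ring with two oxygen atoms, and C6 is the alkene carbon bearing the two methyl groups. C4-C6 drops to a single bond, and N7-N5 drops to a single bond. The new ring of the product holds N1, N5, N7, C4 and C6, five atoms in all.

The step drawn here, read from left to right, is a 1,3-dipolar cycloaddition of an azide to an alkene.

The saddle point of this step, where the reacting atoms form a ring of five atoms, and the minima on both sides were optimised at B3LYP-D3(BJ)/def2-SVP. Every other level in this account is a single point on those structures. Two questions are open at this stage. How high is the barrier at each level? And how far do the single-point barriers lie from the barrier at the level of the optimisation?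

Unless something else is named, an energy here is an electronic energy at B3LYP-D3(BJ)/def2-SVP in the gas phase and a barrier is counted from the separated molecules. The optimisation's own level yields a barrier that comes to 8.7 kcal/mol in electronic energy above the separated molecules at B3LYP-D3(BJ)/def2-SVP in the gas phase. The first single point returns a barrier that comes to 12.6 kcal/mol in electronic energy above the separated molecules at M06-2X/6-31G(d)//B3LYP-D3(BJ)/def2-SVP in the gas phase. The second retains the same functional with another basis set and returns a barrier that comes to 18.5 kcal/mol in electronic energy above the separated molecules at M06-2X/def2-TZVP//B3LYP-D3(BJ)/def2-SVP in the gas phase. The third pairs that basis set with another functional and returns a barrier that comes to 15.9 kcal/mol in electronic energy above the separated molecules at ωB97M-V/def2-TZVP//B3LYP-D3(BJ)/def2-SVP in the gas phase.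

The same four levels also describe the two ends of the step, the separate reactants and the product. Of the reaction energies, the optimisation's own stands as a reaction energy that comes to -38.2 kcal/mol in electronic energy between the separate, relaxed molecules of the two sides at B3LYP-D3(BJ)/def2-SVP in the gas phase. The series of single points opens with a reaction energy that comes to -46.1 kcal/mol in electronic energy between the separate, relaxed molecules of the two sides at M06-2X/6-31G(d)//B3LYP-D3(BJ)/def2-SVP in the gas phase. Next comes a reaction energy that comes to -37.1 kcal/mol in electronic energy between the separate, relaxed molecules of the two sides at M06-2X/def2-TZVP//B3LYP-D3(BJ)/def2-SVP in the gas phase. The series closes with a reaction energy that comes to -40.5 kcal/mol in electronic energy between the separate, relaxed molecules of the two sides at ωB97M-V/def2-TZVP//B3LYP-D3(BJ)/def2-SVP in the gas phase.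

Now each single-point barrier stands beside the barrier of the optimisation. For the first single point, in electronic energy in the gas phase, the change from B3LYP-D3(BJ)/def2-SVP to M06-2X/6-31G(d)//B3LYP-D3(BJ)/def2-SVP raises the barrier, counted from the separated molecules, by 3.9 kcal/mol. For the second, in electronic energy in the gas phase, the change from B3LYP-D3(BJ)/def2-SVP to M06-2X/def2-TZVP//B3LYP-D3(BJ)/def2-SVP raises the barrier, counted from the separated molecules, by 9.8 kcal/mol. For the third, in electronic energy in the gas phase, the change from B3LYP-D3(BJ)/def2-SVP to ωB97M-V/def2-TZVP//B3LYP-D3(BJ)/def2-SVP raises the barrier, counted from the separated molecules, by 7.2 kcal/mol.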